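A sceptic starts with the drawing and nothing else: `O=c1cnn(-c2cc(Cl)c(Oc3cc[c:1]([O-:7])c(S(=O)(=O)n4ccc5ccccc54)c3)c(Cl)c2)c(=O)[nH]1.Fc1ccc([CH2:6][Br:8])cc1>>O=c1cnn(-c2cc(Cl)c(Oc3cc[c:1]([O:7][CH2:6]c4ccc(F)cc4)c(S(=O)(=O)n4ccc5ccccc54)c3)c(Cl)c2)c(=O)[nH]1.[Br-:8]`. O7 carries the formal negative charge and is bonded to the ring carbon C1. One ring carbon next to C1 bears a sulfonyl group, and the other bears a hydrogen. On the other partner, C6 is a methylene carbon that holds Br8 and a benzene ring with a fluorine on it. The change drawn is a halide displacement at carbon by an aryloxide. Two bonds are at stake: O7-C6 forms and C6-Br8 breaks. The drawing gives no lengths, and it leaves several matters open. How far do O7 and Br8 each stand from C6 in the transition structure? The optimised structure shows an O7-C6 length of 1.98 Å and C6-Br8 at 2.60 Å at the saddle point. Against what are these lengths to be read? The breaking bond has C6-Br8 at 1.98 Å at the path's reactant end, and the forming bond has O7-C6 of length 1.44 Å at the end of the path. Two lengths of two different bonds are hard to weigh against each other, so a second measure is needed. Bond orders (Wiberg) and charges are from GFN2-xTB. What do the two reacting bonds look like by this measure? The saddle point has a bond order of 0.35 for O7-C6 at the transition state and a bond order of 0.38 for C6-Br8. The bond from O7 to the ring is drawn single on both sides, so the drawing alone is silent on it. What does the calculation say of that bond? The same structure has a bond order of 1.31 for C1-O7. Which partner gives electrons? The substrate has given up charge at the transition state, and the fluorobenzyl bromide has taken up charge at the transition state. One thing remains to be known: how large is the barrier? The scale is gas-phase electronic energy, from the complex of the two partners, where nothing else is named. A neural network potential named OrbMol v2 gave both energies and geometries. For this step the calculation returns an 18.5 kcal/mol barrier. The barrier comes from one starting conformer. The potential stands in for ωB97M-V in def2-TZVPD.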